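What sits on the reacting atoms? The azide `CC(C)[N:5]=[N+:6]=[N-:4]` carries an isopropyl group on N5, while N6 and N4 carry nothing. The alkyne `[CH:8]#[C:2]C` carries a methyl group on C2 and a hydrogen on C8. Either orientation must form two bonds and close a ring of three nitrogens and two carbons.

What are the two orientations? One joins N5 to C2 and N4 to C8, the substituted carbon at substituted nitrogen path: `CC(C)[N:5]=[N+:6]=[N-:4].C[C:2]#[CH:8]>>CC(C)[n:5]1[n:6][n:4][cH:8][c:2]1C`. The other joins N5 to C8 and N4 to C2, the substituted carbon at terminal nitrogen path: `CC(C)[N:5]=[N+:6]=[N-:4].C[C:2]#[CH:8]>>CC(C)[n:5]1[n:6][n:4][c:2](C)[cH:8]1`. Which groups end up side by side? In `C[c:2]1[cH:8][n:4][n:6][n:5]1C(C)C` the isopropyl group and the methyl group stand on neighbouring ring atoms, N5 and C2. In `C[c:2]1[cH:8][n:5](C(C)C)[n:6][n:4]1` the methyl group stands on C2 beside the bare N4, and the hydrogen of C8 neighbours the isopropyl group on N5.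

What should the drawings alone lead one to expect? The forecaster reasoned that the electronic preference between the two orientations would be small. It mistook N4 for the more nucleophilic end, which in an azide is the substituted nitrogen, N5, and it thought that C8 would be the more electrophilic carbon and that this would point weakly toward joining N4 with C2, though its own premises would pair N4 with C8. The forecaster argued that the isopropyl group on N5 and the methyl group on C2 would press on each other in the transition state where N5-C2 forms. The forecaster reasoned that only a hydrogen would face the isopropyl group where N5-C8 forms. The forecaster expected that the substituted carbon at terminal nitrogen path would have the lower barrier.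

The level is ωB97M-V/def2-TZVP//B3LYP-D3(BJ)/def2-SVP in the gas phase, the energies are given in electronic energy and a barrier is counted from the separated molecules, unless something else is named. Now the two barriers: the blind forecast that the substituted carbon at terminal nitrogen path would have the lower barrier does not hold: the barrier in electronic energy above the separated molecules at ωB97M-V/def2-TZVP//B3LYP-D3(BJ)/def2-SVP in the gas phase on the substituted carbon at terminal nitrogen path, 20.9 kcal/mol, and that on the substituted carbon at substituted nitrogen path, 20.6 kcal/mol, are about the same.

How wide is the gap between them? The barrier in electronic energy above the separated molecules at ωB97M-V/def2-TZVP//B3LYP-D3(BJ)/def2-SVP in the gas phase of the substituted carbon at substituted nitrogen path and that of the substituted carbon at terminal nitrogen path lie 0.3 kcal/mol apart, which counts as about the same. Does either path stand clear of the other? The substituted carbon at substituted nitrogen path and the substituted carbon at terminal nitrogen path lie too close to name a winner.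

The energies alone leave the structures unexamined, and any talk of how far a bond has come needs a yardstick: the bond orders are of Wiberg's kind, in the IAO basis, at B3LYP-D3(BJ)/def2-SVP. Take the substituted carbon at substituted nitrogen path: how long are its two forming bonds at the saddle point? N4-C8 at the transition state of the substituted carbon at substituted nitrogen path, 2.15 Å, is shorter than N5-C2, 2.22 Å. Does that difference in length say that one bond has come further than the other? N4-C8 and N5-C2 are about equally far along at the transition state of the substituted carbon at substituted nitrogen path.

Both questions now go to the substituted carbon at terminal nitrogen path. N5-C8 at the transition state of the substituted carbon at terminal nitrogen path, 2.17 Å, is shorter than N4-C2, 2.21 Å, and N5-C8 and N4-C2 are about equally far along at the transition state of the substituted carbon at terminal nitrogen path.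

Where on the way from reactants to product do these saddle points stand? The transition state is early in both paths. Do the two paths part in overall progress or in the balance of the forming bonds? The two paths are about the same in the mean share of their change in bond order that the two forming bonds have made and the synchronicity, all at the transition state.

What about the products, which differ in the ring position of the methyl group? Setting them side by side in the calculation, the reaction energy in electronic energy between the separate, relaxed molecules of the two sides at ωB97M-V/def2-TZVP//B3LYP-D3(BJ)/def2-SVP in the gas phase on the substituted carbon at terminal nitrogen path, -73.7 kcal/mol, and that on the substituted carbon at substituted nitrogen path, -73.9 kcal/mol, are about the same.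

One last question: how do the barriers look at the level used for the geometries? The barrier in electronic energy above the separated molecules at B3LYP-D3(BJ)/def2-SVP in the gas phase on the substituted carbon at terminal nitrogen path, 15.2 kcal/mol, and that on the substituted carbon at substituted nitrogen path, 14.8 kcal/mol, are about the same.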